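We begin at the reactant end of the path, with every bond still as drawn, and we put the two partners on the board. On the left stands the sulfide `CN(C)C(=O)C[S:9]C`. Its sulfur, S9, carries a methyl group and a methylene group, and that methylene leads on to the carbonyl of the dimethylamide group. Beside it stands the peracid `FC(F)(F)[C:8](=[O:5])[O:1][OH:3]`. Here C8 carries the trifluoromethyl group, a double bond to O5 and a single bond to O1; O1 is joined to O3, and O3 carries H3. The whole step as drawn is `CN(C)C(=O)C[S:9]C.FC(F)(F)[C:8](=[O:5])[O:1][OH:3]>>CN(C)C(=O)C[S@@:9](C)=[O:3].FC(F)(F)[C:8]([OH:5])=[O:1]`.

Now we read across the arrow, atom by atom. On the right, O3 is bonded to S9 alone, and the former H3 is bonded to O5. Two bonds form, S9-O3 and H3-O5, and two break, O3-O1 and O3-H3. Seen from O3, this atom gives up O1 and H3 and takes up S9. At C8, O1-C8 rises to a double bond and C8-O5 drops to a single bond.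

As drawn, from left to right, this step is an oxidation of a sulfide or thiophene at sulfur by a peracid. The barrier is computed for the neutral sulfide and the neutral peracid in the gas phase, so it gives no rate, and this step alone does not show how a sulfide compares with its sulfoxide.

Two conventions go in the corner of the board. Unless something else is named, barriers are counted from the complex of the two partners and given in electronic energy, in the gas phase, at B3LYP-D3(BJ)/def2-SVP. The bond orders are of Wiberg's kind, in the IAO basis and the charges are IAO charges.

With S9, O3, O1, H3 and O5 all in view, we take our questions one at a time. Where does the transition state lie? The transition state lies at 20% of the stretch of the path in which the bonds change. The path has a single stage. How high is the barrier there? The calculation has a 6.1 kcal/mol barrier in electronic energy above the complex of the two partners at B3LYP-D3(BJ)/def2-SVP in the gas phase. Right beside it we set a 13.0 kcal/mol barrier in electronic energy above the complex of the two partners at ωB97M-V/def2-TZVP//B3LYP-D3(BJ)/def2-SVP in the gas phase. How far have the four forming and breaking bonds come at that point? At the transition state the four forming and breaking bonds stand, on average, at 16% of their change in bond order; under 40% counts as early and over 60% as late, so it is early; the per cent of the stretch measures something else, the place on the way.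

Now we look at S9-O3 and O3-O1: 25% of the way along the stretch of the path in which the bonds change, the electronic energy at B3LYP-D3(BJ)/def2-SVP in the gas phase lies 5.9 kcal/mol above the complex of the two partners; S9-O3 measures 2.27 Å (bond order 0.39), H3-O5 measures 1.83 Å (0.09), O3-H3 measures 0.99 Å (0.77), O3-O1 measures 1.77 Å (0.55).

Do O3-O1 and O3-H3 change together, or one after the other? Along the path O3-H3 lags behind O3-O1. O3-O1 has made half of its change by 31% of the stretch of the path in which the bonds change, and O3-H3 has made half of its change by 93% of that stretch. And S9-O3 beside O3-H3? Along the path S9-O3 changes before O3-H3. What of H3-O5 beside O3-H3? Along the path H3-O5 and O3-H3 change together.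

We turn to H3, with O3-H3 and H3-O5 in view: 98% of the way along the stretch of the path in which the bonds change, the electronic energy at B3LYP-D3(BJ)/def2-SVP in the gas phase lies 20.9 kcal/mol below the complex of the two partners; S9-O3 measures 1.59 Å (bond order 1.05), H3-O5 measures 1.25 Å (0.50), O3-H3 measures 1.35 Å (0.35), O3-O1 measures 2.39 Å (0.02).

The point at 98% of that stretch is not the path's end: its energy stands 31.0 kcal/mol above the minimum at the product end of the path. The calculation gives a reaction energy of -51.9 kcal/mol in electronic energy between the minima at the two ends of the path at B3LYP-D3(BJ)/def2-SVP in the gas phase. Oxidised sulfur needs a larger basis than def2-SVP. This step's reaction energy is better taken from ωB97M-V/def2-TZVP, which on the same geometries gives -60.8 kcal/mol.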